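`[CH2:8]=[CH:7][CH:6]=[CH2:4].COC(=O)[C:9](Cl)=[CH2:1]`

Six carbons carry all the change at the saddle point: C1, C9, C4, C6, C7 and C8 stand there in a ring of six reacting atoms, with the diene s-cis and the approach exo. The diene is `[CH2:8]=[CH:7][CH:6]=[CH2:4]`, four carbons in a row with a methylene group at each end. Its partner is `COC(=O)[C:9](Cl)=[CH2:1]`, where C9 bears both the chlorine and the methyl ester group and C1 is a plain methylene end. The product is `COC(=O)[C@@:9]1(Cl)[CH2:4][CH:6]=[CH:7][CH2:8][CH2:1]1`, a cyclohexene.

Reading the drawings forward, two new bonds are needed. C8-C1 forms between the two methylene ends. C4-C9 forms at the carbon that holds chlorine and ester, and this carbon becomes the stereocentre of the product. Inside the diene, C8-C7 drops to a single bond and C6-C4 drops to a single bond, while C7-C6 rises to a double bond. In the alkene partner, C1-C9 drops to a single bond.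

How high is the climb to that saddle point, and what comes back once the ring is closed? A word on conventions belongs here: the level is B3LYP-D3(BJ)/def2-SVP in the gas phase and the energies are given in electronic energy, unless something else is named; a barrier is counted from the separated molecules. With the geometries optimised this way, the step has a barrier in electronic energy above the separated molecules at B3LYP-D3(BJ)/def2-SVP in the gas phase that comes to 11.1 kcal/mol. The closing of the ring shows up as a reaction energy in electronic energy between the separate, relaxed molecules of the two sides at B3LYP-D3(BJ)/def2-SVP in the gas phase that comes to -49.1 kcal/mol.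

A number quoted in a paper always belongs to some level. What do the other levels say for the same structures? Take the change of basis set to begin with: set against B3LYP-D3(BJ)/def2-SVP, B3LYP-D3(BJ)/6-31G(d)//B3LYP-D3(BJ)/def2-SVP moves the barrier, counted from the separated molecules, by 0.3 kcal/mol, which counts as about the same, both in electronic energy in the gas phase. There the product side comes out with a reaction energy in electronic energy between the separate, relaxed molecules of the two sides at B3LYP-D3(BJ)/6-31G(d)//B3LYP-D3(BJ)/def2-SVP in the gas phase that comes to -48.9 kcal/mol.

Then comes the remaining level, for which the calculation finds a reaction energy in electronic energy between the separate, relaxed molecules of the two sides at M06-2X/6-31G(d)//B3LYP-D3(BJ)/def2-SVP in the gas phase that comes to -54.4 kcal/mol. As for the climb, set against B3LYP-D3(BJ)/def2-SVP, M06-2X/6-31G(d)//B3LYP-D3(BJ)/def2-SVP raises the barrier, counted from the separated molecules, by 2.5 kcal/mol, both in electronic energy in the gas phase. Side by side, the barrier in electronic energy above the separated molecules in the gas phase, always with the saddle point and the minima on both sides as optimised at B3LYP-D3(BJ)/def2-SVP, comes to 11.1 kcal/mol at B3LYP-D3(BJ)/def2-SVP, 10.8 kcal/mol at B3LYP-D3(BJ)/6-31G(d) and 13.6 kcal/mol at M06-2X/6-31G(d).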